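`COC[C:6](=[C:3]=[O:7])[C:2](C)=[O:9].[CH2:10]=[O:8]>>COC[C:6]1=[C:2](C)[O:9][CH2:10][O:8][C:3]1=[O:7]`

`COC[C:6](=[C:3]=[O:7])[C:2](C)=[O:9].C[CH:10]=[O:8]>>COC[C:6]1=[C:2](C)[O:9][C@H:10](C)[O:8][C:3]1=[O:7]`

Taken from left to right as drawn, the one reaction is a [4+2] cycloaddition of an alpha-oxoketene with a carbonyl compound to a 1,3-dioxin-4-one and so is the other.

One group separates the two reactions: where the hydrogen member has a hydrogen on C10, the methyl member has a methyl group. The left-hand side of both holds the same alpha-oxoketene, with C6 double-bonded to the ketene carbon C3 and joined to the ketone carbon C2, which carries O9. Beside it stands the carbonyl partner, with C10 double-bonded to O8: formaldehyde in the hydrogen member, acetaldehyde in the methyl member. The right-hand side of each holds one molecule, built around a six-membered ring. That ring runs through C6, C2, O9, C10, O8 and C3. The right-hand side has two bonds that the left-hand side lacks: O9-C10 and C3-O8 are new bonds. C2-C6 rises to a double bond. O9-C2, C6-C3 and C10-O8 each drop to a single bond. The group that changes stands directly on C10, an atom whose bonds change. On the left-hand side that atom is the carbonyl carbon of the partner; on the right-hand side it is the ring carbon between O9 and O8.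

Structures are not part of the comparison: reactants and products are those optimised at B3LYP-D3(BJ)/def2-SVP for both levels; reaction energies are ranked with their signs, the more negative being the lower, and not ranked at 1.0 kcal/mol or less apart; the reaction energies compared are electronic ones, for the gas phase; either member's reaction energy is a difference between the separate, relaxed molecules of the two sides: right-hand side less left-hand side.

The hydrogen member has a reaction energy of -37.4 kcal/mol at B3LYP-D3(BJ)/def2-SVP, the methyl member one of -34.3 kcal/mol; the hydrogen member's reaction energy is the lower of the two, by 3.1 kcal/mol.

At ωB97M-V/def2-TZVP, -36.2 kcal/mol is computed as the reaction energy of the hydrogen member, -33.1 kcal/mol as that of the methyl member; the two differ by 3.1 kcal/mol, with the hydrogen member the lower.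

The difference, the methyl member's reaction energy less the hydrogen member's, is itself a reaction energy: that of a formal exchange, the methyl member's reaction run forwards and the hydrogen member's run backwards.

As the level changes, the hydrogen member's reaction energy shifts by +1.2 kcal/mol, the methyl member's by +1.2 kcal/mol; the difference is +3.1 kcal/mol both times: unchanged to the tenth.

In this class, where 824 pairs of 468 reactions are counted, signs aside, the median is 1.3 kcal/mol for a reaction energy's shift and 0.6 kcal/mol for a difference's change, and 1.4 kcal/mol bounds the change in eight pairs out of ten; of 551 pairs with a lower member at B3LYP-D3(BJ)/def2-SVP, that member is still the lower at ωB97M-V/def2-TZVP in 472, the other one in 1, and the call is too close in 78; this pair is part of that count.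

In the case of one more pair from this class, the difference at B3LYP-D3(BJ)/def2-SVP is kept as the estimate at ωB97M-V/def2-TZVP, with 1.4 kcal/mol either way covering eight cases out of ten; in 472 of the 551 ranked pairs the lower member stays the same; one reaction energy alone shifts by 1.3 kcal/mol in the median, at least double the 0.6 kcal/mol of a difference; the accuracy of either level is not what these counts test.

The rule holds exactly here: the difference is the same to the tenth at both settings; at B3LYP-D3(BJ)/def2-SVP as at ωB97M-V/def2-TZVP, the lower reaction energy belongs to the hydrogen member.

How often such an estimate holds was counted on some computed cases of the class; for further cases it may hold less often.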